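The forecaster could see the structures and the bonds that change, and it could see no number of the calculation. The reaction as drawn is `[nH]1cc(C#Cc2ccccc2)c2[n:4]cncc2c1=O.[CH3:1][Br:9]>>C(#Cc1c2[n+:4](cncc2c([nH]c1)=O)[CH3:1])c1ccccc1.[Br-:9]`. What happens here is a halide displacement at carbon by the ring nitrogen of a pyridine-type heteroarene. The substrate is a fused bicyclic ring system with a ring carbonyl group and a phenylethynyl arm, and N4 in it bears no hydrogen. In the bromomethane, C1 bears Br9. N4-C1 forms and C1-Br9 breaks, so the two neutral reactants give a cation with a methyl group on N4 and a bromide ion.

The forecaster reasoned that two neutral partners would become an ion pair. It thought that only the attraction between the cation and the departing bromide would ease the developing charges. It reasoned that this should raise the barrier. The forecaster judged N4 to be a poorer nucleophile than a simple pyridine nitrogen. It argued that the second ring nitrogen and the fused pyridone ring would draw electron density away and raise the barrier somewhat. It reasoned that the polarisable framework and the phenylethynyl arm could spread the positive charge and offset part of that effect. It argued that the reduced nucleophilicity should give a late transition state. C1-Br9 should be well stretched there and N4-C1 should remain clearly longer than the final bond. The forecaster concluded with a figure for the barrier and a length for each of the two bonds.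

The neural network potential OrbMol v2 provided both energies and geometries. Counting starts at the complex of both partners, in gas-phase electronic energy, if nothing else is said. The calculation gives a barrier that comes to 34.7 kcal/mol. The blind guess of 27.0 kcal/mol for the barrier came out 7.7 kcal/mol too low. The path was followed from a single initial conformer.

Next comes the transition state itself. Wiberg bond orders and charges are those of GFN2-xTB. The substrate has given up charge at the transition state, and the bromomethane has taken up charge at the transition state. The computed structure has N4-C1 with a bond order of 0.45 at the transition state and C1-Br9 with a bond order of 0.47. For the new bond the calculation returns N4-C1 of length 1.50 Å at the product end of the path and N4-C1 at 1.90 Å at the saddle. The guess of 2.03 Å for N4-C1 ended up 0.13 Å too long. The breaking bond shows C1-Br9 of length 1.94 Å in the path's first minimum and C1-Br9 at 2.54 Å at the transition state. The guess of 2.48 Å for C1-Br9 ended up 0.06 Å too short. The potential approximates ωB97M-V/def2-TZVPD.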